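Both ends of the chain in `Fc1cc(F)cc([C:8](/[CH:4]=[CH:1]\[CH:3]=[CH2:10])=[CH:2]/[CH:5]=[CH2:6])c1>>Fc1cc(F)cc([C:8]2=[CH:4]/[CH:1]=[CH:3]\[CH2:10][CH2:6]/[CH:5]=[CH:2]\2)c1` are methylene groups, C10 and C6, and neither bears a substituent. The atoms next to them, C3 and C5, each carry one hydrogen atom. The one substituent on the chain, a phenyl ring with two fluorine atoms, stands on C8, which is joined to C2 and C4. The new bond is C10-C6, and C10-C6 forms between the two methylene ends. Each of C10-C3, C1-C4, C8-C2 and C5-C6 drops to a single bond, and each of C3-C1, C4-C8 and C2-C5 rises to a double bond. The chain of eight carbon atoms closes into an eight-membered ring. As drawn, from left to right, this step is an 8 pi electrocyclic ring closure of an octatetraene. The barrier is counted from the lowest conformer of the tetraene; the reactant end of the computed path is a coiled form of the chain that lies above that conformer, so a height counted from that end is smaller and is not the barrier of the reaction.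

How high is the barrier of this step, and can one number describe it? What becomes of that number from one kind of energy to the next, and from one level of theory to another? For a starting value, the level is ωB97M-V/def2-TZVP//B3LYP-D3(BJ)/def2-SVP in the gas phase, the energies are given in electronic energy and a barrier is counted from the reactant at its lowest located minimum, unless something else is named. The calculation puts the step at a 17.7 kcal/mol barrier in electronic energy above the reactant at its lowest located minimum at ωB97M-V/def2-TZVP//B3LYP-D3(BJ)/def2-SVP in the gas phase.

Zero-point energy is the next kind to bring in, and with it the step stands at an 18.2 kcal/mol barrier in electronic energy with zero-point energy above the reactant at its lowest located minimum at ωB97M-V/def2-TZVP//B3LYP-D3(BJ)/def2-SVP in the gas phase. At B3LYP-D3(BJ)/def2-SVP in the gas phase, electronic energy with zero-point energy in place of electronic energy moves the barrier, counted from the reactant at its lowest located minimum, by 0.5 kcal/mol: the two values count as about the same. The enthalpy of activation is the difference in enthalpy between the saddle point and the reactant, that is, the difference in electronic energy with zero-point energy, thermal energy and the pressure-volume term included. For this step that quantity comes to a 17.3 kcal/mol barrier in enthalpy above the reactant at its lowest located minimum at ωB97M-V/def2-TZVP//B3LYP-D3(BJ)/def2-SVP in the gas phase. At B3LYP-D3(BJ)/def2-SVP in the gas phase, enthalpy in place of electronic energy moves the barrier, counted from the reactant at its lowest located minimum, by 0.4 kcal/mol: the two values count as about the same. Free energy comes next, with a 19.8 kcal/mol barrier in free energy (harmonic, 1 atm) above the reactant at its lowest located minimum at ωB97M-V/def2-TZVP//B3LYP-D3(BJ)/def2-SVP in the gas phase for the step. At B3LYP-D3(BJ)/def2-SVP in the gas phase, free energy (harmonic, 1 atm) in place of electronic energy raises the barrier, counted from the reactant at its lowest located minimum, by 2.1 kcal/mol. A different treatment of the low modes leads to a 19.4 kcal/mol barrier in free energy (low modes after Grimme, 1 atm) above the reactant at its lowest located minimum at ωB97M-V/def2-TZVP//B3LYP-D3(BJ)/def2-SVP in the gas phase. At B3LYP-D3(BJ)/def2-SVP in the gas phase, free energy (low modes after Grimme, 1 atm) in place of electronic energy raises the barrier, counted from the reactant at its lowest located minimum, by 1.7 kcal/mol. The last choice is the standard state. With harmonic modes the step then has a 19.8 kcal/mol barrier in free energy (harmonic, 1 M) above the reactant at its lowest located minimum at ωB97M-V/def2-TZVP//B3LYP-D3(BJ)/def2-SVP in the gas phase. The other treatment of the low modes stands at a 19.4 kcal/mol barrier in free energy (low modes after Grimme, 1 M) above the reactant at its lowest located minimum at ωB97M-V/def2-TZVP//B3LYP-D3(BJ)/def2-SVP in the gas phase.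

The structures can also stay fixed while the level of theory changes. One set of structures, the saddle point and the minima on both sides as optimised at B3LYP-D3(BJ)/def2-SVP, gives a barrier in electronic energy above the reactant at its lowest located minimum in the gas phase of 13.8 kcal/mol at B3LYP-D3(BJ)/def2-SVP, 14.8 kcal/mol at B3LYP-D3(BJ)/def2-TZVP, 16.7 kcal/mol at M06-2X/6-311+G(d,p), 13.6 kcal/mol at PBE0-D3(BJ)/def2-TZVP and 17.7 kcal/mol at ωB97M-V/def2-TZVP. Keeping the functional, in electronic energy in the gas phase, the change from B3LYP-D3(BJ)/def2-SVP to B3LYP-D3(BJ)/def2-TZVP//B3LYP-D3(BJ)/def2-SVP moves the barrier, counted from the reactant at its lowest located minimum, by 1.0 kcal/mol: the two values count as about the same. With a second functional and another basis set, in electronic energy in the gas phase, the change from B3LYP-D3(BJ)/def2-SVP to M06-2X/6-311+G(d,p)//B3LYP-D3(BJ)/def2-SVP raises the barrier, counted from the reactant at its lowest located minimum, by 2.9 kcal/mol. For a third functional, in electronic energy in the gas phase, the change from B3LYP-D3(BJ)/def2-SVP to PBE0-D3(BJ)/def2-TZVP//B3LYP-D3(BJ)/def2-SVP moves the barrier, counted from the reactant at its lowest located minimum, by 0.2 kcal/mol: the two values count as about the same.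

Where does the step lead? The path has a -18.2 kcal/mol reaction energy in electronic energy between the minima at the two ends of the path at B3LYP-D3(BJ)/def2-SVP in the gas phase. The step shows a -19.2 kcal/mol reaction energy in electronic energy between the minima at the two ends of the path at ωB97M-V/def2-TZVP//B3LYP-D3(BJ)/def2-SVP in the gas phase.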